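`C/[CH:5]=[CH:4]/CO.CC(C)[C:10](=[O:9])[O:2][OH:1]>>C[C@H:5]1[C@H:4](CO)[O:1]1.CC(C)[C:10]([OH:9])=[O:2]`

`C/[CH:5]=[CH:4]/C.CC(C)[C:10](=[O:9])[O:2][OH:1]>>C[C@@H:5]1[C@@H:4](C)[O:1]1.CC(C)[C:10]([OH:9])=[O:2]`

The pair shown is made of two reactions of a single class: from left to right as drawn, an epoxidation of an alkene by a peracid (the Prilezhaev reaction) each time.

The single change between the two structures lies on C4: the hydroxymethyl member carries a hydroxymethyl group there, and the methyl member a methyl group. On the left-hand side of each reaction stand an alkene, with a double bond between C5 and C4 and a methyl group on C5, and a peracid, in which C10 bears O9 by a double bond and O2 by a single bond, O2 is joined to O1, and O1 holds H1. On the right-hand side stand an epoxide and a carboxylic acid. The epoxide is a three-membered ring. Its atoms are C5, C4 and O1: C5-O1 and C4-O1 are new bonds, and C5-C4 drops to a single bond. In the acid, H1-O9 is a new bond, O2-C10 rises to a double bond, and C10-O9 drops to a single bond. The bonds O1-H1 and O1-O2 are gone. The changed group stands directly on C4, an atom whose bonds change, on both sides of the reaction. The oxygen of the hydroxymethyl group lies one atom away from C4, and none of its bonds changes.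

Lower means further towards the negative; at 1.0 kcal/mol or less apart, two reaction energies are too close to call; either member's reaction energy is a difference between the separate, relaxed molecules of the two sides: right-hand side less left-hand side; the same structures, those optimised in the gas phase, are used in both media; the reaction energies compared are electronic ones, from the single level B3LYP-D3(BJ)/def2-SVP.

Taken in the gas phase, the reaction energy is -52.4 kcal/mol in the hydroxymethyl member's case and -50.0 kcal/mol in the methyl member's; the two differ by 2.4 kcal/mol, with the hydroxymethyl member the lower.

The reaction energies in a conductor-like polarizable continuum model of toluene are -53.2 kcal/mol (the hydroxymethyl member) and -51.6 kcal/mol (the methyl member): a difference of 1.6 kcal/mol, and the hydroxymethyl member lies lower.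

On paper, the methyl member's reaction forwards and the hydroxymethyl member's backwards add up to an exchange, whose energy is the methyl member's reaction energy less the hydroxymethyl member's.

The shifts from the gas phase to the conductor-like model of toluene are -0.8 kcal/mol (the hydroxymethyl member) and -1.6 kcal/mol (the methyl member); with its sign, the difference is +2.4 kcal/mol before and +1.6 kcal/mol after the change, 0.8 kcal/mol apart.

For 570 pairs from 412 reactions of the class, one reaction energy shifts by 1.5 kcal/mol and a pair's difference by 0.2 kcal/mol (median sizes); in eight pairs out of ten the difference changes by 0.5 kcal/mol at most; a lower member is named in the gas phase in 314 pairs; in the conductor-like model of toluene that member stays lower in 302, gives way in none, and the call is too close in 12; this pair was itself counted.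

Looking ahead to the next pair of this class, the difference in the gas phase serves as the estimate in the conductor-like model of toluene, to within 0.5 kcal/mol eight times out of ten; the ranking is kept in 302 of 314 ranked pairs; for a single reaction energy the median shift is 1.5 kcal/mol, two times the difference's 0.2 kcal/mol or more; the accuracy of the continuum model is not what these counts test.

Carried over unchanged, this pair's difference would be off by 0.8 kcal/mol, outside the 0.5 kcal/mol allowed; the ranking is the same both times: the hydroxymethyl member lies lower in the gas phase and in the conductor-like model of toluene.

How often such an estimate holds was counted on some computed cases of the class; for further cases it may hold less often.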